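The bonds that have to be made and broken are read from the two sides of the reaction: `c1cc([C:1]#[CH:7])co1.C[S:6][OH:3]>>C[S@@:6]([C:1](c1ccoc1)=[CH2:7])=[O:3]`. The step drawn here, read from left to right, is a syn addition of a sulfenic acid to an alkyne over five centres, giving the vinyl sulfoxide. New on the product side are C7-H3 and C1-S6, and O3-H3 is gone. The left side holds two molecules. The alkyne `[CH:7]#[C:1]c1ccoc1` carries a furan ring, five-membered with one oxygen atom, and the ring carbon that bears the alkyne is separated from the ring oxygen by one carbon atom. C1 is the alkyne carbon bonded to that ring, and C7 is the terminal alkyne carbon, carrying one hydrogen. The sulfenic acid `C[S:6][OH:3]` has a methyl group and O3 on S6, and O3 bears H3. The right side holds the single molecule `[CH2:7]=[C:1](c1ccoc1)[S@:6](C)=[O:3]`. H3 passes from O3 to C7, which then carries two hydrogens as a methylene end. C7-C1, drawn as a triple bond in the alkyne, is drawn as a double bond in the product. C1 bears the furan ring, S6 and C7, and no hydrogen. S6 bears the methyl group, C1 and O3, and is drawn with a defined configuration. The sulfur-oxygen bond is drawn single in the acid and double in the sulfoxide. The energies are electronic, in the gas phase; a reaction energy is the difference between the separate, relaxed molecules of the two sides; one set of geometries, optimised at B3LYP-D3(BJ)/def2-SVP, serves both levels. This step's reaction energy reads -28.8 kcal/mol at M06-2X/def2-TZVP and -31.6 kcal/mol at ωB97M-V/def2-TZVP: the reaction energy shifts by -2.8 kcal/mol. Over 339 counted steps of this class, the shift has its median at -2.9 kcal/mol; -3.4 kcal/mol to -2.5 kcal/mol holds eight of ten; this step, one of those counted, lies inside that span. As to a further step of the class, its reaction energy at M06-2X/def2-TZVP less 2.9 kcal/mol stands for the one at ωB97M-V/def2-TZVP, allowing 0.5 kcal/mol, as far as that span reaches from the median; what the margin covers is the shift's spread among the counted steps, not the error of either level. Worked on this step, -28.8 kcal/mol less 2.9 kcal/mol makes -31.7 kcal/mol, against -31.6 kcal/mol at ωB97M-V/def2-TZVP, a gap of 0.1 kcal/mol, inside the margin; if the 2.9 kcal/mol is left out, the gap comes to 2.8 kcal/mol.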